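The ring in which the bonds change belongs to this reaction: `[CH2:4]=[S+:3][O-:6].C[C:7]#[C:9]c1c(F)c(F)c(F)c(F)c1F>>C[C:7]1=[C:9](c2c(F)c(F)c(F)c(F)c2F)[CH2:4][S:3][O:6]1`. At the saddle point the reacting atoms C4, S3, O6, C7 and C9 form a ring of five atoms.

Take the left side one partner at a time. `[CH2:4]=[S+:3][O-:6]` is a three-atom chain: the methylene carbon C4 is double-bonded to sulfur S3, and S3 carries oxygen O6 on a single bond. As drawn, S3 bears a plus charge and O6 a minus charge. The two ends of the chain are C4 and O6. The other partner, `C[C:7]#[C:9]c1c(F)c(F)c(F)c(F)c1F`, is an alkyne: C7 and C9 share a triple bond, C7 carries a methyl group, and C9 carries a benzene ring with fluorine on all five of its free positions.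

Now look at the right side, `C[C:7]1=[C:9](c2c(F)c(F)c(F)c(F)c2F)[CH2:4][S:3][O:6]1`, and trace which end went where. C4 is bonded to C9 and O6 is bonded to C7, so the methylene end of the chain has met the carbon with the fluorinated ring, and the oxygen end has met the carbon with the methyl group. C4-C9 forms and O6-C7 forms in the same step. C4-S3 drops to a single bond, and C9-C7 drops to a double bond. That double bond stands inside the product ring, which has five members, and S3 stands between C4 and O6. The product as drawn carries no formal charges. Nothing leaves: every atom of both partners is still there on the right, and the methyl group and the fluorinated ring stay on the carbons where they started.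

How high is the saddle point between these partners and this ring?

No structure was relaxed in a solvent: each number there rests on single points at the gas-phase geometries and is set against the gas phase; energies are electronic, at B3LYP-D3(BJ)/def2-SVP, the barrier counted from the complex of the two partners; 0.5 kcal/mol or less counts as about the same. The calculation finds a barrier of 20.3 kcal/mol in the gas phase. In acetonitrile the conductor-like model raises the barrier by 1.6 kcal/mol and SMD raises it by 0.9 kcal/mol. In toluene the conductor-like model raises the barrier by 0.8 kcal/mol and SMD raises it by 0.1 kcal/mol: the second counts as about the same as in the gas phase. Acetonitrile leaves the barrier 0.8 kcal/mol above where toluene leaves it, both in the conductor-like model. Charges are IAO charges. The labelled atoms are the methylene carbon C4, the sulfur S3 and the oxygen O6 of the three-atom chain, along with the alkyne carbons C7 and C9; at them C4-C9 forms, O6-C7 forms, C4-S3 drops to a single bond and C9-C7 drops to a double bond. At the transition state the labelled atoms bear 0.31 e less charge, signs aside, than at the reactant end of the path. In every 100 steps computed alike whose labelled atoms bear over 0.10 e less charge, signs aside, at the transition state, acetonitrile in the conductor-like model lowers the barrier in 31, raises it in 34 and leaves it about the same in 35: this step belongs to the 34 with the higher barrier; in SMD acetonitrile raises this step's barrier.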